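`CC[C:4]#[N+:3][CH2-:5].CC[C:6]#[CH:9]>>CC[C:4]1=[N:3][CH2:5][CH:9]=[C:6]1CC`

`CC[C:4]#[N+:3][CH2-:5].Fc1ccc([C:6]#[CH:9])cc1>>CC[C:4]1=[N:3][CH2:5][CH:9]=[C:6]1c1ccc(F)cc1`

As drawn, from left to right, either reaction is a 1,3-dipolar cycloaddition of a nitrile ylide to an alkyne.

The ethyl member and the 4-fluorophenyl member share one partner, the nitrile ylide. Its chain of three atoms runs from C4, which carries an ethyl group, through N3, with the formal positive charge, to C5, a methylene end with the formal negative charge. The other partner in each member is a terminal alkyne: C9 carries a hydrogen, and C6 carries the group that differs. The bond changes are shared as well. C4-C6 forms at one end of the ylide and C5-C9 forms at the other, while C6-C9, drawn triple in the alkyne, and N3-C4, drawn triple in the ylide, are both drawn double in the product. The one change sits on C6: an ethyl group in the ethyl member, a 4-fluorophenyl group in the 4-fluorophenyl member. C6 gains a bond, so the changed group stands directly on a reacting atom. Each product is a neutral five-membered ring with one nitrogen and two double bonds. The ring of the ethyl member's product carries two ethyl groups on neighbouring carbons; that of the 4-fluorophenyl member's product carries an ethyl group and a 4-fluorophenyl group on neighbouring carbons.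

A barrier means, for both members, the height above the separated molecules; at 1.0 kcal/mol or less a gap counts as too close to call; no structure is optimised anew in the solvent model: the geometries are the gas-phase ones; electronic energy and the level B3LYP-D3(BJ)/def2-SVP apply to every barrier here.

In the gas phase one finds a barrier of 6.1 kcal/mol for the ethyl member and of 4.2 kcal/mol for the 4-fluorophenyl member; the gap is 1.9 kcal/mol, and the lower barrier is the 4-fluorophenyl member's.

For the ethyl member the barrier in a conductor-like polarizable continuum model of acetonitrile is 7.9 kcal/mol, for the 4-fluorophenyl member it is 6.0 kcal/mol: the two lie 1.9 kcal/mol apart, and the 4-fluorophenyl member has the lower barrier.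

Between the gas phase and the conductor-like model of acetonitrile the two barriers move by +1.8 kcal/mol (the ethyl member) and +1.8 kcal/mol (the 4-fluorophenyl member): taken as the 4-fluorophenyl member's barrier less the ethyl member's, the gap is -1.9 kcal/mol before the change and after, the same to the tenth.

With 242 pairs of 245 reactions of this class counted, barriers move by 1.8 kcal/mol in the median, gaps by 0.4 kcal/mol, each taken without its sign; in eight of ten pairs the gap moves by 0.8 kcal/mol at most; where the gap is called in the gas phase, in 167 pairs, the order holds in the conductor-like model of acetonitrile in 154, turns in none and is too close to call in 13; this pair is among those counted.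

Where a further pair of the class comes in, carry the gap over from the gas phase to the conductor-like model of acetonitrile unchanged and allow 0.8 kcal/mol, which covers eight cases of ten; the barriers themselves move at least twice as far: 1.8 kcal/mol in the median against 0.4 kcal/mol; what is counted is what the change of medium does to a pair's gap, not the error of the continuum model.

This pair's own move of the gap, 0.0 kcal/mol, lies within the 0.8 kcal/mol that covers eight cases of ten; and the order stands: the lower barrier is the 4-fluorophenyl member's in the gas phase and in the conductor-like model of acetonitrile.

How often such an estimate holds was counted on some computed cases of the class; for further cases it may hold less often.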